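`COC(=O)[c:9]1c(=O)o[cH:2][cH:8][cH:1]1.N#CC[CH:4]=[CH2:6]`

What is drawn on the reacting atoms? On the ring partner, C9 carries the ester group and is bonded to the ring carbonyl carbon. C2 sits on the other side of the ring oxygen and is bonded to C8, and C8 is bonded to C1, which closes the ring back to C9. On the other partner, C4 carries the cyanomethyl group, while C6 is a methylene end with no group on it. The whole step, with its labels, is `COC(=O)[c:9]1c(=O)o[cH:2][cH:8][cH:1]1.N#CC[CH:4]=[CH2:6]>>COC(=O)[C@:9]12C(=O)O[C@H:2]([CH:8]=[CH:1]1)[C@@H:4](CC#N)[CH2:6]2`.

The step drawn here, read from left to right, is a Diels-Alder reaction of a 2-pyrone with an alkene.

Two bonds form, C9-C6 and C2-C4. C6-C4 drops to a single bond, and C1-C8 gains double-bond character in the drawn product.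

What could one expect from these structures alone? The forecaster reasoned that the alkene would pair weakly with the ring because it carries no activating group. It thought the ester on C9 should help somewhat. It guessed a figure for the barrier from those two considerations. The forecaster reasoned that a large orbital coefficient on C6 and the ester on C9 should make C9-C6 change before C2-C4. The forecaster expected a path in one stage, since neither partner should stabilize a zwitterion or a diradical well. The forecaster concluded that the transition state should be central.

None of that is evidence yet, and the terms come next. Energies are given in electronic energy at B3LYP-D3(BJ)/def2-SVP in the gas phase, unless something else is named, and a barrier is counted from the complex of the two partners. The charges are IAO charges and the bond orders are of Wiberg's kind, in the IAO basis.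

How long are C9-C6 and C2-C4 on the way up? At 24% of the stretch of the path in which the bonds change the electronic energy at B3LYP-D3(BJ)/def2-SVP in the gas phase is 19.2 kcal/mol above the complex of the two partners, with C9-C6 at 2.47 Å (bond order 0.13), C2-C4 at 2.45 Å (0.13).

Where does the transition state lie? The transition state lies at 48% of the stretch of the path in which the bonds change. The blind forecast that the transition state would be central holds: the two forming bonds have made 40% of their change in bond order at the transition state, on average: by that measure (under 40% early, over 60% late) it is central; where it lies on the way, in per cent of the stretch, is another measure.

How high is the top of the path? The calculation's answer is a barrier of 27.5 kcal/mol in electronic energy above the complex of the two partners at ωB97M-V/def2-TZVP//B3LYP-D3(BJ)/def2-SVP in the gas phase. Beside it stands a barrier of 25.4 kcal/mol in electronic energy above the complex of the two partners at B3LYP-D3(BJ)/def2-SVP in the gas phase. The blind forecast of 23.0 kcal/mol for the barrier in electronic energy above the complex of the two partners at B3LYP-D3(BJ)/def2-SVP in the gas phase was 2.4 kcal/mol too low.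

Do the two forming bonds change together, or one after the other? The blind forecast that C9-C6 would change before C2-C4 along the path stays open: the calculation does not settle it. C2-C4 and C9-C6 are about equally far along at the transition state. Along the path, C9-C6 is half changed at 56% of the stretch of the path in which the bonds change, and C2-C4 is half changed at 53% of that stretch.

As for the shape of the path, the blind forecast that the path would run in one stage holds: the path has a single stage.

And what do C9-C6 and C2-C4 look like near the far side of the stretch? At 97% of the stretch of the path in which the bonds change the electronic energy at B3LYP-D3(BJ)/def2-SVP in the gas phase is 7.1 kcal/mol below the complex of the two partners, with C9-C6 at 1.76 Å (bond order 0.86), C2-C4 at 1.62 Å (0.93). The point at 97% of that stretch is not the path's end: its energy stands 9.8 kcal/mol above the minimum at the product end of the path. The calculation gives a reaction energy in electronic energy between the minima at the two ends of the path at B3LYP-D3(BJ)/def2-SVP in the gas phase that comes to -16.9 kcal/mol. On the same geometries the more reliable ωB97M-V/def2-TZVP gives this step a reaction energy of -24.5 kcal/mol.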